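Exam question: trace the step `CC(=O)[CH:9]=[N+:7]=[N-:1].C[C:2](Oc1ccccc1)=[CH2:8]>>CC(=O)[C@@H:9]1[N:7]=[N:1][C@@:2](C)(Oc2ccccc2)[CH2:8]1` from the drawn structures to its barrier and its end.

Which of the two new ring bonds has the lead at the transition state, and which partner gives electrons to the other on the way there?

The step drawn here, read from left to right, is a 1,3-dipolar cycloaddition of a diazo compound to an alkene.

Partner A is `CC(=O)[CH:9]=[N+:7]=[N-:1]`, which bears N1, N7 and C9, and partner B is `[CH2:8]=[C:2](C)Oc1ccccc1`, which bears C2 and C8. On C9 stand a hydrogen and the carbonyl group, and C9 is joined to N7, which is joined to the terminal N1. C2 carries a methyl group and a phenoxy group and is double-bonded to the methylene end C8. Two bonds form, C9-C8 and N1-C2, and a ring of five atoms closes: C9, N7, N1, C2 and C8. In the drawn product C9-N7 drops to a single bond and C8-C2 drops to a single bond, while N7-N1 stands as a double bond on both sides. Do the groups on C9 and C2 make the two ends of the ring closure unequal?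

At the transition state the reacting atoms form a ring of five atoms, and the carbonyl group on C9 is s-trans, its oxygen on the side of its bond to C9 away from the double bond C9-N7. The optimised structure has a single imaginary frequency of 486i cm-1 and C9-C8 at 2.19 Å and N1-C2 at 2.20 Å at the transition state. The finished ring has C9-C8 measuring 1.52 Å at the product end of the path and N1-C2 measuring 1.51 Å.

How much of each bond exists at the saddle point? The bond orders are of Wiberg's kind, in the IAO basis and the charges are IAO charges, at B3LYP-D3(BJ)/def2-SVP. The saddle point shows C9-C8 with a bond order of 0.37 at the transition state and N1-C2 with a bond order of 0.32. Beside them come C9-N7 with a bond order of 1.23, C8-C2 with a bond order of 1.50 and N7-N1 with a bond order of 2.26. C9-C8 has made 38% of its change in bond order, and N1-C2 has made 34% of its change in bond order. At the transition state, C9-C8 and N1-C2 are about equally far along, with a synchronicity of 0.95 at the transition state. Where does this point lie between the two ends of the path? Along the path the bonds change in one stage, and this is an early transition state.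

Which partner gives electrons? Among the frontier orbitals, the gap from the HOMO of partner A to the LUMO of partner B at B3LYP-D3(BJ)/def2-SVP, 6.5 eV, is larger than the gap from the HOMO of partner B to the LUMO of partner A at B3LYP-D3(BJ)/def2-SVP, 4.1 eV. In the charges, partner A has given up 0.03 e of charge at the transition state, and partner B has taken up 0.03 e of charge at the transition state. One reacting carbon carries -0.26 e on C9 at the reactant end of the path and then -0.15 e on C9 at the transition state.

How high is this point, and where does the step end? Here the level is ωB97X-D/def2-SVP//B3LYP-D3(BJ)/def2-SVP in the gas phase, energies are told in electronic energy and a barrier is measured from the complex of the two partners, save where something else is named. For the climb to the transition state, the calculation gives a 26.9 kcal/mol barrier at ωB97X-D/def2-SVP//B3LYP-D3(BJ)/def2-SVP in the gas phase, in electronic energy, above the complex of the two partners. The step ends in the ring of the drawn product, with a reaction energy of -27.0 kcal/mol at ωB97X-D/def2-SVP//B3LYP-D3(BJ)/def2-SVP in the gas phase, in electronic energy, between the minima at the two ends of the path.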